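`CO[C@H:4]([CH:9]=[CH2:8])[C@@H:7](C(F)(F)F)[CH:1]=[CH2:6]`

The starting material carries a methoxy group on C4 and a trifluoromethyl group on C7, and these two carbons are bonded to each other. Each of them also bears a vinyl group: C9 and C8 on C4, C1 and C6 on C7. The step as drawn is `CO[C@H:4]([CH:9]=[CH2:8])[C@@H:7](C(F)(F)F)[CH:1]=[CH2:6]>>CO/[CH:4]=[CH:9]/[CH2:8][CH2:6]/[CH:1]=[CH:7]\C(F)(F)F`. The step drawn here, read from left to right, is a Cope rearrangement.

Reading the two sides against each other, C4-C7 breaks and C8-C6 forms. C9-C4 rises to a double bond and C7-C1 rises to a double bond, while C8-C9 and C1-C6 each drop to a single bond. At the transition state the reacting atoms form a ring of six atoms, in a chair.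

The forecaster reasoned that the methoxy group would stabilise radical-like or cationic character at C4. It also expected that group to end up conjugated with the double bond at C4. The forecaster thought the trifluoromethyl group would do little electronically, but that pressure against the neighbouring carbon would ease once C4-C7 lengthened. Both effects were expected to bring the barrier down.

For the overall energy, the forecaster reasoned that turning two monosubstituted terminal alkenes into two 1,2-disubstituted alkenes would pay. Conjugation of the methoxy group and the parting of the two substituted carbons should add to that gain. The cis arrangement at the trifluoromethyl end should cost a little. The forecaster concluded that the step would be clearly exothermic.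

Now the height of the climb. Unless something else is named, an energy here is an electronic energy at ωB97M-V/def2-TZVP on geometries from B3LYP-D3(BJ)/def2-SVP in the gas phase and a barrier is counted from the reactant at its lowest located minimum. For this step the calculation arrives at a barrier that comes to 38.4 kcal/mol above the reactant at its lowest located minimum, in electronic energy at ωB97M-V/def2-TZVP//B3LYP-D3(BJ)/def2-SVP in the gas phase. The blind forecast of 28.0 kcal/mol for the barrier in electronic energy above the reactant at its lowest located minimum at ωB97M-V/def2-TZVP//B3LYP-D3(BJ)/def2-SVP in the gas phase turned out 10.4 kcal/mol too low.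

The count can also start elsewhere, and the saddle point then stands at a barrier that comes to 32.3 kcal/mol above the minimum at the reactant end of the path, in electronic energy at ωB97M-V/def2-TZVP//B3LYP-D3(BJ)/def2-SVP in the gas phase.

The geometries can stay put while the level changes. With the saddle point and the minima on both sides kept as optimised at B3LYP-D3(BJ)/def2-SVP, the barrier in electronic energy above the reactant at its lowest located minimum in the gas phase comes to 29.2 kcal/mol at B3LYP-D3(BJ)/def2-SVP, 30.0 kcal/mol at B3LYP-D3(BJ)/def2-TZVP, 32.2 kcal/mol at PBE0-D3(BJ)/def2-TZVP and 38.4 kcal/mol at ωB97M-V/def2-TZVP. Taking the first two of these, from B3LYP-D3(BJ)/def2-SVP to B3LYP-D3(BJ)/def2-TZVP//B3LYP-D3(BJ)/def2-SVP the barrier, counted from the reactant at its lowest located minimum, moves by 0.8 kcal/mol: the two values count as about the same; both barriers are in electronic energy in the gas phase. From B3LYP-D3(BJ)/def2-SVP to PBE0-D3(BJ)/def2-TZVP//B3LYP-D3(BJ)/def2-SVP the barrier, counted from the reactant at its lowest located minimum, rises by 3.0 kcal/mol; both barriers are in electronic energy in the gas phase.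

That leaves where the step leads. The step comes with a reaction energy of -3.7 kcal/mol between the reactant and the product, each at its lowest located minimum, in electronic energy at ωB97M-V/def2-TZVP//B3LYP-D3(BJ)/def2-SVP in the gas phase. The blind forecast of -8.0 kcal/mol for the reaction energy in electronic energy between the reactant and the product, each at its lowest located minimum at ωB97M-V/def2-TZVP//B3LYP-D3(BJ)/def2-SVP in the gas phase turned out 4.3 kcal/mol too low. The path shows a reaction energy of -9.8 kcal/mol between the minima at the two ends of the path, in electronic energy at ωB97M-V/def2-TZVP//B3LYP-D3(BJ)/def2-SVP in the gas phase. The geometry's own level gives a reaction energy of -11.7 kcal/mol between the minima at the two ends of the path, in electronic energy at B3LYP-D3(BJ)/def2-SVP in the gas phase.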